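The task: follow the reaction `FC(F)(F)[C:6]#[N+:3][N-:1]c1ccccc1.N#CC[N:9]=[CH2:5]>>N#CC[N:9]1[C:6](C(F)(F)F)=[N:3][N:1](c2ccccc2)[CH2:5]1` along its path from the reactant end to the product end, and say where the transition state lies and how the new bonds change.

Five atoms make up the ring in which the bonds change: C6, N3 and N1 of `FC(F)(F)C#[N+][N-]c1ccccc1`, and N9 and C5 of `C=NCC#N`. As drawn, from left to right, this step is a 1,3-dipolar cycloaddition of a nitrile imine to an imine.

C6 carries the trifluoromethyl group and stands at one end of the chain C6, N3, N1; N1, at the other end, carries the phenyl group. As drawn, N3 has a formal positive charge and N1 a formal negative charge. In the second reactant, N9 carries the cyanomethyl group and is double-bonded to C5, a methylene end. Two bonds form: C6-N9 joins the carbon end of the chain to the imine nitrogen, and N1-C5 joins the nitrogen end to the methylene carbon. N9-C5 drops to a single bond. C6-N3 is drawn triple on the left and double on the right. In the product neither N3 nor N1 has a formal charge, and the new ring holds the double bond C6-N3. What stays open is the timing of these changes, and the calculation has to settle it.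

What follows is electronic energy at B3LYP-D3(BJ)/def2-SVP in the gas phase, with each barrier counted from the complex of the two partners, wherever nothing else is named. Bond orders are Wiberg bond orders in the IAO basis.

Where does the transition state lie? 15% of the stretch of the path in which the bonds change lies before the transition state. The two forming bonds have made 17% of their change in bond order at the transition state, on average: by that measure (under 40% early, over 60% late) it is early; where it lies on the way, in per cent of the stretch, is another measure. For the pairs C6 with N9 and N1 with C5, at 15% of the stretch of the path in which the bonds change, the electronic energy at B3LYP-D3(BJ)/def2-SVP in the gas phase is 8.0 kcal/mol above the complex of the two partners, with C6-N9 at 2.05 Å (bond order 0.31), N1-C5 at 2.83 Å (0.06). The climb to the transition state comes out as a barrier that comes to 8.0 kcal/mol above the complex of the two partners, in electronic energy at B3LYP-D3(BJ)/def2-SVP in the gas phase. Beside it stands a barrier that comes to 9.9 kcal/mol above the complex of the two partners, in electronic energy at ωB97M-V/def2-TZVP//B3LYP-D3(BJ)/def2-SVP in the gas phase.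

Which of the two new bonds has come further at the transition state? At the transition state, C6-N9 is further along than N1-C5.

Do C6-N9 and N1-C5 change together or one after the other? Along the path C6-N9 changes before N1-C5. C6-N9 reaches half of its change at 23% of the stretch of the path in which the bonds change, and N1-C5 reaches half of its change at 78% of that stretch. The path runs in two stages through a single transition state, with no minimum between them.

The bond to look at now is N1-C5, which closes the ring. At 75% of the stretch of the path in which the bonds change, the electronic energy at B3LYP-D3(BJ)/def2-SVP in the gas phase is 17.9 kcal/mol below the complex of the two partners, with C6-N9 at 1.42 Å (bond order 1.01), N1-C5 at 2.16 Å (0.43). From the point at 75% of that stretch the energy has 36.1 kcal/mol yet to fall to the minimum at the product end of the path. The step has a reaction energy of -54.0 kcal/mol between the minima at the two ends of the path, in electronic energy at B3LYP-D3(BJ)/def2-SVP in the gas phase.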